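Start with the drawn structures, because everything today comes from them: `c1(Cl)ccc(CNC(=O)/[CH:1]=[CH:3]/c2ccccc2)cc1.[CH:6]1[CH:8]=[CH:9]C[CH:7]=1.c1ccc(Nc2c(=O)c(=O)c2Nc2ccccc2)cc1>>C1[C@@H:7]2[C@H:3](c3ccccc3)[C@H:1]([C@H:9]1[CH:8]=[CH:6]2)C(=O)NCc1ccc(Cl)cc1.N(c1c(=O)c(=O)c1Nc1ccccc1)c1ccccc1`. On the left you have three molecules: the substrate, the cyclopentadiene and the diphenylsquaramide. In the substrate, C1 and C3 are the two alkene carbons. C1 carries the amide carbonyl, and C3 carries the phenyl ring. In the cyclopentadiene, C7 and C9 are the ends of the diene, with C6 and C8 between them. What has to change? C3-C7 forms and C1-C9 forms. C1-C3, C7-C6 and C8-C9 drop to single bonds, and C6-C8 becomes a double bond. The diphenylsquaramide is drawn the same on both sides of the arrow. In kind, the step is a Diels-Alder reaction of an unsaturated carbonyl compound with a squaramide beside it.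

What could you say from these drawings? The forecaster had the structures, the changing bonds, the method and what was asked, and no number. The forecaster reasoned that the amide would activate only weakly because nitrogen donation would offset much of the carbonyl's pull. The forecaster expected the phenyl group to cost reactivity as well. The forecaster judged the alkene a sluggish dienophile. The diphenylsquaramide should sit on the amide carbonyl oxygen through its two nitrogen-hydrogen donors. The forecaster reasoned that this contact would bring the barrier down somewhat. And the two new bonds? The forecaster reasoned that the pull on the carbonyl would make C3 the electrophilic site. It expected a shorter distance at C3-C7 than at C1-C9. The phenyl group on C3 should temper that difference.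

Now turn to the calculation. OrbMol v2 (a neural network potential) provided both geometries and energies. The potential imitates ωB97M-V with def2-TZVPD. Energies and geometries both carry a correction from a small network trained on related steps at the potential's target DFT level. The scale is gas-phase electronic energy, from the path's first minimum; at the reactant end the molecules lie together as one complex.

How high is the climb? The step has an activation barrier of 18.5 kcal/mol. The blind guess of 21.0 kcal/mol for the barrier lies 2.5 kcal/mol over the calculated value. Set the product beside the reactants and you find a -20.1 kcal/mol reaction energy, between the minima at either end, where the products remain together as one complex. The start is one located arrangement of the partners, in one conformer, which need not be the lowest.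

Next, the bonds. GFN2-xTB gave the Wiberg bond orders. With that in hand, how far have the bonds changed at the transition state? The new bonds show a C3-C7 bond order of 0.35 in the transition structure and a C1-C9 bond order of 0.28. The alkene carbons of the substrate have a C1-C3 bond order of 1.42. In the cyclopentadiene ring you read a C7-C6 bond order of 1.44, a C6-C8 bond order of 1.40 and a C8-C9 bond order of 1.48.

What about the distances? In the product you find C3-C7 of length 1.57 Å at the product end of the path and a C1-C9 distance of 1.57 Å at the product end of the path. Now look at the saddle point, which has C3-C7 of length 2.13 Å at the transition state. The guess of 2.10 Å for C3-C7 is 0.03 Å shorter than the calculated value. The other new bond shows a C1-C9 distance of 2.27 Å at the saddle point. The forecast of 2.42 Å for C1-C9 is 0.15 Å longer than the calculated value. A hydrogen bond that is not drawn joins a hydrogen on nitrogen of the diphenylsquaramide to a carbonyl oxygen (two bonds from C1) at all three points. The drawing leaves out a hydrogen bond from another hydrogen on nitrogen of the diphenylsquaramide to a carbonyl oxygen (two bonds from C1), present at all three points. The carbonyl group on the alkene lies under the diene (endo), and the other approach is not told here.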